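In `[N-:1]=[N+:4]=[CH:3][C:8](=[O:9])[CH2:5]Br` the carbonyl carbon C8 bears O9, the bromomethyl carbon C5 and the diazo carbon C3, and C3 carries one hydrogen and the diazo unit through N4. Across the step C3-N4 breaks and dinitrogen leaves as `N#N`. C5-C8 breaks and the new bond C5-C3 forms, which moves the bromomethyl group from C8 to C3. C8-C3 rises to a double bond in the ketene `O=C=CCBr`.

The forecaster reasoned that loss of dinitrogen should be costly because conjugation with the carbonyl would stabilise the diazo carbon. It reasoned that the migrating group would have to supply electron density to C3. The bromine was expected to drain that density and make the bromomethyl group a poor migrator. The forecaster expected a barrier somewhat above that of a simple alkyl analogue. For the overall energy, the strong nitrogen-nitrogen triple bond and the new carbon-carbon double bond should repay the breaking of C3-N4. The forecaster expected a clearly downhill step, but it reasoned that the high-energy ketene would keep the exothermicity moderate.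

What follows is electronic energy at ωB97M-V/def2-TZVP on geometries from B3LYP-D3(BJ)/def2-SVP in the gas phase wherever nothing else is named, with each barrier counted from the reactant at its lowest located minimum. For the saddle point of this step the calculation gives a barrier in electronic energy above the reactant at its lowest located minimum at ωB97M-V/def2-TZVP//B3LYP-D3(BJ)/def2-SVP in the gas phase that comes to 36.3 kcal/mol. On the height of the climb, the blind forecast of 30.0 kcal/mol for the barrier in electronic energy above the reactant at its lowest located minimum at ωB97M-V/def2-TZVP//B3LYP-D3(BJ)/def2-SVP in the gas phase was 6.3 kcal/mol too low. The overall balance of the step is a reaction energy in electronic energy between the separate, relaxed molecules of the two sides at ωB97M-V/def2-TZVP//B3LYP-D3(BJ)/def2-SVP in the gas phase that comes to -34.8 kcal/mol. The blind forecast of -20.0 kcal/mol for the reaction energy in electronic energy between the separate, relaxed molecules of the two sides at ωB97M-V/def2-TZVP//B3LYP-D3(BJ)/def2-SVP in the gas phase was 14.8 kcal/mol too high.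

Where does the count of the barrier start? Following the path from the saddle point toward the reactant leads to a minimum, and that starting point yields a barrier in electronic energy above the minimum at the reactant end of the path at ωB97M-V/def2-TZVP//B3LYP-D3(BJ)/def2-SVP in the gas phase that comes to 36.3 kcal/mol.

The geometries can stay fixed while the method of the energy is exchanged. On the geometries optimised at B3LYP-D3(BJ)/def2-SVP, the saddle point's and those of the minima on both sides, the barrier in electronic energy above the reactant at its lowest located minimum in the gas phase comes to 46.7 kcal/mol at B3LYP-D3(BJ)/def2-SVP, 43.9 kcal/mol at B3LYP-D3(BJ)/6-31G(d), 40.9 kcal/mol at B3LYP-D3(BJ)/def2-TZVP, 51.7 kcal/mol at PBE0-D3(BJ)/def2-SVP and 36.3 kcal/mol at ωB97M-V/def2-TZVP. Exchanging only the basis set is one variation: set against B3LYP-D3(BJ)/def2-SVP, B3LYP-D3(BJ)/6-31G(d)//B3LYP-D3(BJ)/def2-SVP lowers the barrier, counted from the reactant at its lowest located minimum, by 2.8 kcal/mol, both in electronic energy in the gas phase. A second exchange of basis set gives another shift: set against B3LYP-D3(BJ)/def2-SVP, B3LYP-D3(BJ)/def2-TZVP//B3LYP-D3(BJ)/def2-SVP lowers the barrier, counted from the reactant at its lowest located minimum, by 5.7 kcal/mol, both in electronic energy in the gas phase. The change of functional comes next: set against B3LYP-D3(BJ)/def2-SVP, PBE0-D3(BJ)/def2-SVP//B3LYP-D3(BJ)/def2-SVP raises the barrier, counted from the reactant at its lowest located minimum, by 5.0 kcal/mol, both in electronic energy in the gas phase.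

The medium is the last thing to vary, with two continuum models for each of two solvents. Going from the gas phase to a conductor-like polarizable continuum model of acetonitrile at B3LYP-D3(BJ)/def2-SVP, in electronic energy, lowers the barrier, counted from the reactant at its lowest located minimum, by 1.6 kcal/mol. With the second model of that solvent, going from the gas phase to the SMD (solvation model based on density) continuum model of acetonitrile at B3LYP-D3(BJ)/def2-SVP, in electronic energy, lowers the barrier, counted from the reactant at its lowest located minimum, by 1.1 kcal/mol. Going from the gas phase to a conductor-like polarizable continuum model of toluene at B3LYP-D3(BJ)/def2-SVP, in electronic energy, moves the barrier, counted from the reactant at its lowest located minimum, by 0.9 kcal/mol, which counts as about the same. The second model of that solvent completes the series: going from the gas phase to the SMD (solvation model based on density) continuum model of toluene at B3LYP-D3(BJ)/def2-SVP, in electronic energy, moves the barrier, counted from the reactant at its lowest located minimum, by 0.2 kcal/mol, which counts as about the same.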